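`C/[CH:3]=[N+:7](/C)[O-:2].C/[CH:8]=[N:5]/C`

The ring of atoms in which the bonds change has five members: C3, N7 and O2 from one molecule, C8 and N5 from the other. The step as drawn is `C/[CH:3]=[N+:7](/C)[O-:2].C/[CH:8]=[N:5]/C>>C[C@@H:3]1[N:7](C)[O:2][C@H:8](C)[N:5]1C`. As drawn, from left to right, this step is a 1,3-dipolar cycloaddition of a nitrone to an imine.

N7 carries the positive formal charge and O2 the negative one. C3-N5 forms and O2-C8 forms, and these new bonds close the ring. C3-N7 drops to a single bond, and so does N5-C8. The transition state is exo.

How high does this saddle point stand? The question has several correct answers, and each one depends on what is counted. Unless something else is named, an energy here is an electronic energy at ωB97M-V/def2-TZVP on geometries from B3LYP-D3(BJ)/def2-SVP in the gas phase, and a barrier is counted from the separated molecules. On that footing, the step has a barrier of 14.0 kcal/mol in electronic energy above the separated molecules at ωB97M-V/def2-TZVP//B3LYP-D3(BJ)/def2-SVP in the gas phase.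

What happens once zero-point energy enters? The saddle point then carries a barrier of 16.3 kcal/mol in electronic energy with zero-point energy above the separated molecules at ωB97M-V/def2-TZVP//B3LYP-D3(BJ)/def2-SVP in the gas phase. Beside that stands a second figure: going from electronic energy to electronic energy with zero-point energy at B3LYP-D3(BJ)/def2-SVP in the gas phase raises the barrier, counted from the separated molecules, by 2.3 kcal/mol.

And the enthalpy of activation? This is the heat taken up at constant pressure in passing from the reactants to the transition state. For this step the calculation has a barrier of 15.2 kcal/mol in enthalpy above the separated molecules at ωB97M-V/def2-TZVP//B3LYP-D3(BJ)/def2-SVP in the gas phase. Going from electronic energy to enthalpy at B3LYP-D3(BJ)/def2-SVP in the gas phase raises the barrier, counted from the separated molecules, by 1.2 kcal/mol.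

What does free energy give, with the vibrations taken as harmonic? The step comes out with a barrier of 29.8 kcal/mol in free energy (harmonic, 1 atm) above the separated molecules at ωB97M-V/def2-TZVP//B3LYP-D3(BJ)/def2-SVP in the gas phase. Going from electronic energy to free energy (harmonic, 1 atm) at B3LYP-D3(BJ)/def2-SVP in the gas phase raises the barrier, counted from the separated molecules, by 15.8 kcal/mol.

How do the low modes enter? Their treatment gives a barrier of 29.8 kcal/mol in free energy (low modes after Grimme, 1 atm) above the separated molecules at ωB97M-V/def2-TZVP//B3LYP-D3(BJ)/def2-SVP in the gas phase.

And the standard state? Changing it brings a barrier of 27.9 kcal/mol in free energy (harmonic, 1 M) above the separated molecules at ωB97M-V/def2-TZVP//B3LYP-D3(BJ)/def2-SVP in the gas phase. With the low modes treated as before, the change brings a barrier of 27.9 kcal/mol in free energy (low modes after Grimme, 1 M) above the separated molecules at ωB97M-V/def2-TZVP//B3LYP-D3(BJ)/def2-SVP in the gas phase. Going from electronic energy to free energy (low modes after Grimme, 1 M) at B3LYP-D3(BJ)/def2-SVP in the gas phase raises the barrier, counted from the separated molecules, by 13.9 kcal/mol.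

Back in electronic energy, what do other levels of theory give for the same structures? Keeping the structures of the saddle point and of the minima on both sides as B3LYP-D3(BJ)/def2-SVP gave them, the barrier in electronic energy above the separated molecules in the gas phase is 9.5 kcal/mol at B3LYP-D3(BJ)/def2-SVP, 18.5 kcal/mol at B3LYP/6-31G(d), 8.3 kcal/mol at PBE0-D3(BJ)/def2-SVP, 13.3 kcal/mol at PBE0-D3(BJ)/def2-TZVP and 14.0 kcal/mol at ωB97M-V/def2-TZVP. Taken one at a time, set against B3LYP-D3(BJ)/def2-SVP, B3LYP/6-31G(d)//B3LYP-D3(BJ)/def2-SVP raises the barrier, counted from the separated molecules, by 9.0 kcal/mol, both in electronic energy in the gas phase. Next, set against B3LYP-D3(BJ)/def2-SVP, PBE0-D3(BJ)/def2-SVP//B3LYP-D3(BJ)/def2-SVP lowers the barrier, counted from the separated molecules, by 1.2 kcal/mol, both in electronic energy in the gas phase. Then, set against B3LYP-D3(BJ)/def2-SVP, PBE0-D3(BJ)/def2-TZVP//B3LYP-D3(BJ)/def2-SVP raises the barrier, counted from the separated molecules, by 3.8 kcal/mol, both in electronic energy in the gas phase.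

Where does the step lead? The step has a reaction energy in electronic energy between the minima at the two ends of the path at B3LYP-D3(BJ)/def2-SVP in the gas phase that comes to -12.7 kcal/mol. The path shows a reaction energy in electronic energy between the minima at the two ends of the path at ωB97M-V/def2-TZVP//B3LYP-D3(BJ)/def2-SVP in the gas phase that comes to -17.8 kcal/mol.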